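The reaction as drawn is `C[C:7]#[CH:5].COCO[BH:1]OCOC>>COCO[B:1](OCOC)/[CH:5]=[CH:7]/C`. On the left stand two molecules. In the alkyne, C5 is the terminal carbon and carries one hydrogen, while C7 carries a methyl group, with C5-C7 drawn as a triple bond. In the borane, B1 carries H1 and two oxygen atoms, and each oxygen leads into a chain of a methylene and a further oxygen capped by a methyl group. Those two chains stand unchanged on the right, where B1 is bonded to C5.

As drawn, from left to right, this step is a hydroboration of an alkyne by a free monomeric borane, boron and hydrogen adding to one side over four centres.

The drawing fixes which bonds are at stake. Two bonds form, C5-B1 and C7-H1, and one breaks, B1-H1. So boron ends on the terminal carbon and H1 on the carbon that bears the methyl group, and C5-C7 stands as a double bond on the right. The four atoms B1, H1, C5 and C7 are the ones to follow.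

Energies and bond orders now come in. The setting, unless another is named: electronic energy, B3LYP-D3(BJ)/def2-SVP, the gas phase, with a barrier measured from the complex of the two partners. The bond orders are of Wiberg's kind, in the IAO basis and the charges are IAO charges. Now look to B1, C5, C7 and H1: at 2% of the stretch of the path in which the bonds change, the electronic energy at B3LYP-D3(BJ)/def2-SVP in the gas phase is 11.2 kcal/mol above the complex of the two partners, with C5-B1 at 2.26 Å (bond order 0.16), C7-H1 at 2.37 Å (0.00), B1-H1 at 1.20 Å (0.93).

Where does the transition state lie? The transition state comes at 38% of the stretch of the path in which the bonds change. How high is that saddle point? The calculation gives a 30.4 kcal/mol barrier above the complex of the two partners, in electronic energy at B3LYP-D3(BJ)/def2-SVP in the gas phase. Beside that figure stands a 30.1 kcal/mol barrier above the complex of the two partners, in electronic energy at ωB97M-V/def2-TZVP//B3LYP-D3(BJ)/def2-SVP in the gas phase.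

How far have the three drawn bonds changed at that point? The three forming and breaking bonds have made 35% of their change in bond order at the transition state, on average: by that measure (under 40% early, over 60% late) it is early; where it lies on the way, in per cent of the stretch, is another measure. Which of the two new bonds has come further there, C5-B1 or C7-H1? At the transition state, C7-H1 is less advanced than C5-B1.

Do C5-B1 and C7-H1 change together along the path, or one after the other? Along the path C5-B1 changes before C7-H1. In numbers, C5-B1 has made half of its change by 34% of the stretch of the path in which the bonds change, and C7-H1 has made half of its change by 50% of that stretch. The path has a single stage.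

Now look at H1 and its two partners, B1 and C7: at 75% of the stretch of the path in which the bonds change, the electronic energy at B3LYP-D3(BJ)/def2-SVP in the gas phase is 0.0 kcal/mol above the complex of the two partners, with C5-B1 at 1.55 Å (bond order 0.92), C7-H1 at 1.13 Å (0.80), B1-H1 at 1.73 Å (0.11).

At 75% of that stretch the path is not yet at its end: the energy there lies 44.6 kcal/mol above the minimum at the product end of the path. In the calculation, the step has a reaction energy of -44.6 kcal/mol between the minima at the two ends of the path, in electronic energy at B3LYP-D3(BJ)/def2-SVP in the gas phase.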